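`C[S@:3](=[O:8])[C:6]1(c2ccco2)CCCC[CH2:9]1>>C[S:3][OH:8].c1coc([C:6]2=[CH:9]CCCC2)c1`

`C[S@@:3](=[O:8])[C:6]1(C#N)CCCC[CH2:9]1>>C[S:3][OH:8].N#C[C:6]1=[CH:9]CCCC1`

One class holds both reactions shown: taken from left to right as drawn, either one is a sulfoxide syn elimination.

The single change between the two structures is the group on C6: a 2-furyl group in the 2-furyl member, a cyano group in the cyano member. On the left-hand side of each reaction stands one molecule, a six-membered carbon ring. Its C6 carries that group and also S3; S3 bears a methyl group and O8, and C9, the ring neighbour of C6, bears H9. On the right-hand side stand two molecules. One is a small sulfur compound, a chain of methyl group, S3, O8 and H9. The other is the ring, now a cyclohexene that carries the group. The bond changes are the same for both members. The H9-O8 bond is new. H9-C9 and C6-S3 are gone. C9-C6 rises to a double bond, and S3-O8 drops to a single bond. On the left-hand side the changed group sits directly on C6, an atom whose bonds change, one bond away from S3 and from C9. On the right-hand side it sits on C6 again, now an end of the C9-C6 double bond.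

Lower means further towards the negative; at 1.0 kcal/mol or less apart, two reaction energies are too close to call; the reaction energies compared are electronic ones, from the single level B3LYP-D3(BJ)/def2-SVP; either member's reaction energy is a difference between the separate, relaxed molecules of the two sides: right-hand side less left-hand side; the structures of reactants and products were optimised once, in the gas phase, and both media use them.

The 2-furyl member has a reaction energy of 9.8 kcal/mol in the gas phase, the cyano member one of 9.4 kcal/mol, 0.4 kcal/mol from each other: no lower member is named.

Taken in a conductor-like polarizable continuum model of acetonitrile, the reaction energy is 9.9 kcal/mol in the 2-furyl member's case and 7.7 kcal/mol in the cyano member's; the cyano member's reaction energy is the lower of the two, by 2.2 kcal/mol.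

Subtracting the 2-furyl member's reaction energy from the cyano member's gives the energy of a formal exchange: the cyano member's reaction forwards, the 2-furyl member's backwards.

The step from the gas phase to the conductor-like model of acetonitrile changes the reaction energy of the 2-furyl member by +0.1 kcal/mol and that of the cyano member by -1.7 kcal/mol: the difference goes from -0.4 kcal/mol to -2.2 kcal/mol, a change of 1.8 kcal/mol.

The count for this class covers 80 pairs built from 76 reactions: a reaction energy shifts by 0.8 kcal/mol in the median, a difference by 0.9 kcal/mol (sizes only); eight in ten differences change by 1.9 kcal/mol at most; of 46 pairs with a lower member in the gas phase, that member is still the lower in the conductor-like model of acetonitrile in 37, the other one in none, and the call is too close in 9; this pair is one of the pairs counted for the class.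

In the case of one more pair from this class, take the difference as it stands in the gas phase and use that value in the conductor-like model of acetonitrile: eight pairs out of ten stay within 1.9 kcal/mol; the lower member stays the lower in 37 of 46 pairs that can be ranked; for a single reaction energy the median shift, 0.8 kcal/mol, is not above the 0.9 kcal/mol by which a difference changes; the counts compare one setting with the other and give no verdict on the continuum model.

Carried over unchanged, this pair's difference would be off by 1.8 kcal/mol, within the 1.9 kcal/mol allowed; in the gas phase no lower member can be named, while in the conductor-like model of acetonitrile the cyano member lies lower.

How often such an estimate holds was counted on some computed cases of the class; for further cases it may hold less often.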